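`[Rh+2:3]<-1<-2<-3<-4([O:5]C(C(C)(C)C)=[O:6])(<-[cH-]5[cH]4[cH]1[cH]3[cH]52)<-[n:4]1c(-c2[cH:1]cccc2)c(C(=O)OCCC)c2c(c1CC)C(=O)OCC2`

Next to the metal sit N4 of a pyridine ring and O5 of a carboxylate, and a phenyl ring hangs off the pyridine carbon beside N4, carrying C1 and its H1. Here is the whole step, start first and end second: `[Rh+2:3]<-1<-2<-3<-4([O:5]C(C(C)(C)C)=[O:6])(<-[cH-]5[cH]4[cH]1[cH]3[cH]52)<-[n:4]1c(-c2[cH:1]cccc2)c(C(=O)OCCC)c2c(c1CC)C(=O)OCC2>>[Rh+2:3]<-1<-2<-3<-4<-5(<-[cH]6[cH-]1[cH]4[cH]2[cH]63)([c:1]1c(cccc1)-c1c(C(=O)OCCC)c2CCOC(=O)c2c(CC)[n:4]15)<-[O:5]=C(C(C)(C)C)[OH:6]`

Arrows mark ligand atoms that lend electrons to the metal, and neighbouring carbons with arrows are held side-on as one unit. At the start Rh3 bears cyclopentadienyl and pivalate. Farther out on the pyridine ring I read an ethyl group on the other carbon beside N4, a propyl ester on the carbon next to the phenyl group, and a fused lactone ring across the far edge. A neural network potential named OrbMol v2 yielded the energies and geometries.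

Now the atoms that move. At the start C1 touches Rh3, although the drawing gives no bond. As drawn, Rh3-C1 and H1-O6 form, and C1-H1 breaks. The travelling hydrogen is H1, and its target is O6, the carbonyl oxygen of the same carboxylate that holds Rh3 through O5. The step is a metalation of an aromatic carbon by rhodium, with the proton passed to a bound carboxylate. Once the step is over, a new ring runs through Rh3, N4, the pyridine carbon, the phenyl carbon and C1, and the carboxylic acid stays on the metal through O5, its tert-butyl group still attached. The system is a singly charged cation, computed without a counterion. The start is the form with one arm of the carboxylate free, and the cost of getting there from the chelate is left out.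

A few things the drawing leaves open. How far does C1 sit from Rh3 at the start, and how far has it come at the transition state? Has H1 left C1 by the saddle point, and has it reached O6? Is the path of H1 between C1 and O6 straight or bent? Do the bonds to N4 and O5 stay put while all this happens? Does the new ring already have its final bite at the saddle point? What does the climb cost, and where does the path end?

Take the metal and its incoming carbon first. Before the step Rh3-C1 is 2.49 Å, at the saddle point 2.19 Å, after the step 2.01 Å. Next, the hydrogen in transit. C1-H1 goes from 1.08 Å before the step to 1.29 Å at the transition state. H1-O6 is 1.36 Å at the transition state and 0.98 Å after the step. The angle C1-H1-O6 measures 167° in the transition state. Then the atoms that stay on the metal throughout. Rh3-N4 moves from 2.11 Å before the step to 2.13 Å in the transition state and to 2.16 Å after the step. Rh3-O5 passes from 2.03 Å through 2.06 Å at the saddle to 2.13 Å. The angle N4-Rh3-C1 is 78° in the transition structure and 79° after the step.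

Now the bill. OrbMol v2 aims to copy ωB97M-V/def2-TZVPD, and a small network taught at that level on similar steps corrected the electronic energies. Zero-point energy is left out of the electronic energies, while a hydrogen moves in this step. Barriers count from the first minimum, in gas-phase electronic energy. The climb comes to a 7.9 kcal/mol barrier. A single initial conformer lies behind the barrier. Counted from the start, the final form is 9.8 kcal/mol lower. The final form faces a barrier of 17.7 kcal/mol for the way back. The earlier and later steps of the cycle were not computed.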